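`c1cc(/[CH:1]=[CH:7]\[O:8][CH2:2][CH:9]=[CH2:6])ccn1`

C1-C6 forms and O8-C2 breaks: these are the two events that turn `c1cc(/[CH:1]=[CH:7]\[O:8][CH2:2][CH:9]=[CH2:6])ccn1` into `c1cc([C@@H:1]([CH2:6][CH:9]=[CH2:2])[CH:7]=[O:8])ccn1`. The remaining changes can be read off the drawn structures. C7-O8 rises to a double bond and C2-C9 rises to a double bond. C1-C7 drops to a single bond and C9-C6 drops to a single bond. C1 carries the pyridyl ring on both sides of the arrow, and in the product it is a stereocentre that bears the aldehyde carbon C7 and the allyl chain that begins at C6.

What does the arrangement look like where the changes happen? At the saddle point the reacting atoms C1, C7, O8, C2, C9 and C6 form a ring of six atoms, and its shape is a chair. That saddle point, and the minima on both sides of it, were optimised at B3LYP-D3(BJ)/def2-SVP in the gas phase. Every other level named below is a single point on those structures.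

A sceptic wants to know what a barrier quoted for this step is worth. How high is it, and how much of the number belongs to the level at which it was evaluated? Before any energy is named, the convention has to be fixed: unless something else is named, an energy here is an electronic energy at B3LYP-D3(BJ)/def2-SVP in the gas phase, and a barrier is counted from the reactant at its lowest located minimum.

What does it do to keep the basis set and leave out the dispersion correction? In the calculation, going from B3LYP-D3(BJ)/def2-SVP to B3LYP/def2-SVP//B3LYP-D3(BJ)/def2-SVP, in electronic energy in the gas phase, raises the barrier, counted from the reactant at its lowest located minimum, by 5.4 kcal/mol. What if the same uncorrected level is then paired with the other split-valence basis set? Here going from B3LYP-D3(BJ)/def2-SVP to B3LYP/6-31G(d)//B3LYP-D3(BJ)/def2-SVP, in electronic energy in the gas phase, raises the barrier, counted from the reactant at its lowest located minimum, by 3.7 kcal/mol. And what of a different level altogether, with a triple-zeta basis set? For that change, going from B3LYP-D3(BJ)/def2-SVP to ωB97X-D/def2-TZVP//B3LYP-D3(BJ)/def2-SVP, in electronic energy in the gas phase, raises the barrier, counted from the reactant at its lowest located minimum, by 6.2 kcal/mol.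

With the shifts known, the heights themselves can be asked for. From which number do the shifts start? The geometry's own level gives a 25.7 kcal/mol barrier in electronic energy above the reactant at its lowest located minimum at B3LYP-D3(BJ)/def2-SVP in the gas phase. The next single point yields a 31.0 kcal/mol barrier in electronic energy above the reactant at its lowest located minimum at B3LYP/def2-SVP//B3LYP-D3(BJ)/def2-SVP in the gas phase. Then comes a 29.3 kcal/mol barrier in electronic energy above the reactant at its lowest located minimum at B3LYP/6-31G(d)//B3LYP-D3(BJ)/def2-SVP in the gas phase. The last single point on this list puts the chair saddle point at a 31.9 kcal/mol barrier in electronic energy above the reactant at its lowest located minimum at ωB97X-D/def2-TZVP//B3LYP-D3(BJ)/def2-SVP in the gas phase.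

What lies on the far side of the saddle point? For the aldehyde against the allyl vinyl ether, the optimisation level finds a reaction energy in electronic energy between the separate, relaxed molecules of the two sides at B3LYP-D3(BJ)/def2-SVP in the gas phase that comes to -12.2 kcal/mol. The computed value next in line is a reaction energy in electronic energy between the separate, relaxed molecules of the two sides at B3LYP/def2-SVP//B3LYP-D3(BJ)/def2-SVP in the gas phase that comes to -9.3 kcal/mol. After it stands a reaction energy in electronic energy between the separate, relaxed molecules of the two sides at B3LYP/6-31G(d)//B3LYP-D3(BJ)/def2-SVP in the gas phase that comes to -9.9 kcal/mol. The final entry is a reaction energy in electronic energy between the separate, relaxed molecules of the two sides at ωB97X-D/def2-TZVP//B3LYP-D3(BJ)/def2-SVP in the gas phase that comes to -15.2 kcal/mol.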